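Start with the groups in `COC(=O)[C:7]#[N+:9][N-:5]C.COC(=O)OC[C:6]#[CH:3]>>COC(=O)OC[c:6]1[n:5](C)[n:9][c:7](C(=O)OC)[cH:3]1`. C7 carries a methyl ester and N5 carries a methyl group, while N9 stands between them with no group of its own. On the other molecule, C3 is the open end of the triple bond and holds one hydrogen, and C6 carries a methylene that leads to a methyl carbonate. The step drawn here, read from left to right, is a 1,3-dipolar cycloaddition of a nitrile imine to an alkyne. Partner A is `C[N-:5][N+:9]#[C:7]C(=O)OC`, which bears N5, C7 and N9, and partner B is `[CH:3]#[C:6]COC(=O)OC`, which bears C3 and C6.

Two new bonds form, C7-C3 and N5-C6. The triple bond of partner B and the carbon-nitrogen triple bond of partner A both end up inside the new ring. The product is a five-membered ring that keeps the ester, the methyl and the carbonate side chain.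

From these structures the forecaster reasoned that the ester on C7 would make partner A somewhat poor in electrons. It thought the carbonate would count for little through the methylene, so that partner B should be close to neutral. The forecaster argued that the triple bond should therefore donate into an empty orbital of partner A with its biggest share on C7. The open hydrogen end at C3 should help as well. The forecaster concluded that C7-C3 should be further along than N5-C6 at the transition state. It reasoned that N5 would be shielded by its methyl and that C6 would be held back by its side chain. It pictured C7-C3 as the shorter of the two forming bonds at that point. The forecaster judged the barrier from the ester on partner A and the lack of a strongly activating group on partner B.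

The optimised structure shows 2.27 Å for C7-C3 and 2.55 Å for N5-C6 at the transition state. Take the carbon-carbon distance: the forecast of 2.20 Å for C7-C3 is 0.07 Å shorter than the calculated value and counts as a hit. The forecast of 2.45 Å for N5-C6 is 0.10 Å shorter than the calculated value and counts as a hit. The finished ring has C7-C3 measuring 1.42 Å at the product end of the path and N5-C6 measuring 1.37 Å.

How far has each bond come? Bond orders are Wiberg bond orders in the IAO basis and charges are IAO charges, at B3LYP-D3(BJ)/def2-SVP. The calculation finds C7-C3 with a bond order of 0.22 at the transition state and N5-C6 with a bond order of 0.13. For the two drawn triple bonds, the same structure has C7-N9 with a bond order of 1.99 and C3-C6 with a bond order of 2.66. C7-C3 has made 17% of its change in bond order, and N5-C6 has made 11% of its change in bond order. On average the two forming bonds stand at 14% of their change in bond order, and this is an early transition state. Along the path N5-C6 lags behind C7-C3. The blind forecast that C7-C3 would be further along than N5-C6 at the transition state has the numbers leaning in its favour: they put C7-C3 ahead, though not by enough on every measure for a firm call. The path has a single stage.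

How high is the climb? Energies are given in electronic energy at ωB97M-V/def2-TZVP//B3LYP-D3(BJ)/def2-SVP in the gas phase, unless something else is named, and a barrier is counted from the complex of the two partners. The barrier in electronic energy above the complex of the two partners in the gas phase, always with the saddle point and the minima on both sides as optimised at B3LYP-D3(BJ)/def2-SVP, comes to 7.1 kcal/mol at B3LYP-D3(BJ)/def2-SVP, 9.0 kcal/mol at M06-2X/6-31G(d), 7.3 kcal/mol at PBE0-D3(BJ)/def2-TZVP, 10.2 kcal/mol at ωB97X-D/6-311+G(d,p) and 9.9 kcal/mol at ωB97M-V/def2-TZVP. The blind forecast of 11.5 kcal/mol for the barrier in electronic energy above the complex of the two partners at ωB97M-V/def2-TZVP//B3LYP-D3(BJ)/def2-SVP in the gas phase lies 1.6 kcal/mol over the calculated value and counts as a hit.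

What does bending each molecule into shape cost? The electronic distortion energy of partner B at B3LYP-D3(BJ)/def2-SVP in the gas phase, 3.1 kcal/mol, is smaller than that of partner A, 10.1 kcal/mol. The bent pair then has an electronic interaction energy of -12.3 kcal/mol between the two distorted partners at the transition state at B3LYP-D3(BJ)/def2-SVP in the gas phase.

And where does the step end? The calculation places it at a reaction energy in electronic energy between the minima at the two ends of the path at ωB97M-V/def2-TZVP//B3LYP-D3(BJ)/def2-SVP in the gas phase that comes to -114.5 kcal/mol.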